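On seeing `CC(=O)[N-:2]/[N+:9](C)=[N:3]/C.CCO[C:6]#[CH:7]>>CCO[C:6]1=[CH:7][N:2](C(C)=O)[N:9](C)[N:3]1C`, the forecaster thought of a chain of three nitrogens closing onto a triple bond. The step drawn here, read from left to right, is a 1,3-dipolar cycloaddition of an azimine to an alkyne. Partner A is `C/[N:3]=[N+:9](\C)[N-:2]C(C)=O`, which bears N2, N3 and N9, and partner B is `[CH:7]#[C:6]OCC`, which bears C6 and C7.

The drawing settles the connectivity. In partner A, N2 carries the acetyl group and the formal negative charge, N9 carries a methyl group and the formal positive charge, and N3 carries the second methyl group. In partner B, C6 carries the ethoxy group and C7 carries a hydrogen. The new bonds N3-C6 and N2-C7 close a five-membered ring of N2, N9, N3, C6 and C7. N3-N9 drops to a single bond, and the triple bond C6-C7 becomes the double bond of the ring. The drawing fixes which atoms meet, and it fixes nothing about the height of the climb or the shape of the saddle point.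

For those questions the forecast had to argue from the electronic character of the two molecules. The forecaster reasoned that N2 stayed the nucleophilic end of the dipole despite the acetyl group. It thought the ethoxy group pushed electron density onto C7 and, mistakenly, that it gave C7 the largest coefficient in the empty orbital of the alkyne, when such a donor gives C7 the larger coefficient in the highest filled orbital instead. On that premise the forecaster wrongly judged C6 the less acceptor-like end of the triple bond, when it is the more electrophilic end. N3 was expected to be the less nucleophilic nitrogen and to pair with C6. The forecaster concluded that N2-C7 would be clearly the shorter of the two new bonds at the transition state. It inferred that N3-C6 would be the longer contact.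

The forecaster judged both partners electron-rich, so it expected only a moderate orbital match. The dipole should be reactive for want of any special stabilisation. The forecaster assumed that the alkyne would have to bend and that the acyl conjugation at N2 would be partly given up. The cost of uniting two molecules should add further to a barrier in free energy. The forecaster pictured a transition state at a central position along the path.

The account of the calculation begins with the energy of the step. Unless the sentence names something else, read every energy as free energy (harmonic, 1 atm) at B3LYP-D3(BJ)/def2-TZVP on geometries from B3LYP-D3(BJ)/def2-SVP in the gas phase and every barrier as measured from the separated molecules. The starting point for the climb is a 6.8 kcal/mol barrier at B3LYP-D3(BJ)/def2-SVP in the gas phase, in electronic energy, above the separated molecules. At B3LYP-D3(BJ)/def2-SVP, in electronic energy, the SMD (solvation model based on density) continuum model of toluene in place of the gas phase raises the barrier, counted from the separated molecules, by 1.2 kcal/mol, and at B3LYP-D3(BJ)/def2-SVP, in electronic energy, the SMD (solvation model based on density) continuum model of acetonitrile in place of the gas phase raises the barrier, counted from the separated molecules, by 3.3 kcal/mol. For the climb itself, with the saddle point and the minima on both sides kept as optimised at B3LYP-D3(BJ)/def2-SVP, the barrier in free energy (harmonic, 1 atm) above the separated molecules in the gas phase comes to 21.2 kcal/mol at B3LYP-D3(BJ)/def2-SVP, 28.5 kcal/mol at B3LYP/6-31G(d), 20.4 kcal/mol at PBE0-D3(BJ)/def2-SVP, 27.8 kcal/mol at ωB97X-D/6-311+G(d,p) and 26.5 kcal/mol at B3LYP-D3(BJ)/def2-TZVP. The blind forecast of 25.0 kcal/mol for the barrier in free energy (harmonic, 1 atm) above the separated molecules at B3LYP-D3(BJ)/def2-TZVP//B3LYP-D3(BJ)/def2-SVP in the gas phase came out 1.5 kcal/mol too low, which counts as a hit.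

The full step comes to a reaction energy of -46.9 kcal/mol at B3LYP-D3(BJ)/def2-TZVP//B3LYP-D3(BJ)/def2-SVP in the gas phase, in free energy (harmonic, 1 atm), between the separate, relaxed molecules of the two sides. The electronic cost of reaching the saddle point can be followed partner by partner. The electronic distortion energy of partner A at B3LYP-D3(BJ)/def2-SVP in the gas phase, 6.8 kcal/mol, is smaller than that of partner B, 10.8 kcal/mol. The two distorted partners then meet with an electronic interaction energy of -10.7 kcal/mol between the two distorted partners at the transition state at B3LYP-D3(BJ)/def2-SVP in the gas phase. Between the frontier orbitals of the two partners, the gap from the HOMO of partner A to the LUMO of partner B at B3LYP-D3(BJ)/def2-SVP, 7.7 eV, is larger than the gap from the HOMO of partner B to the LUMO of partner A at B3LYP-D3(BJ)/def2-SVP, 4.5 eV.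

The geometry of the saddle point comes next, beginning with the bond at the carbon that bears the ethoxy group. The optimised structure has N3-C6 at 2.12 Å at the transition state. The forecast of 2.34 Å for N3-C6 came out 0.22 Å too long. At the second new bond the same structure has N2-C7 at 2.23 Å. The forecast of 2.12 Å for N2-C7 came out 0.11 Å too short, which counts as a hit. N2-C7 at the transition state, 2.23 Å, is longer than N3-C6, 2.12 Å. The forecast that N2-C7 would be clearly the shorter new bond does not hold. The closed ring has N3-C6 at 1.41 Å at the product end of the path and N2-C7 at 1.42 Å.

Charges are IAO charges and bond orders are Wiberg bond orders in the IAO basis, at B3LYP-D3(BJ)/def2-SVP. With that convention in place, the distances can be restated as the electronic progress of each bond. The new bonds carry a bond order of 0.31 for N3-C6 at the transition state and a bond order of 0.27 for N2-C7. Among the bonds already present, the saddle point shows a bond order of 1.37 for N3-N9, a bond order of 2.38 for C6-C7 and a bond order of 1.25 for N9-N2. Partner A has given up 0.03 e of charge at the transition state, and partner B has taken up 0.03 e of charge at the transition state. Along the path the bonds change in one stage. N3-C6 and N2-C7 are about equally far along at the transition state, with a synchronicity of 0.93 at the transition state. N3-C6 stands at 30% of its change in bond order at the transition state, and N2-C7 stands at 26% of its change in bond order. On average the two forming bonds stand at 28% of their change in bond order. The blind forecast that the transition state would be central does not hold: the transition state is early.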